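A: In `Fc1cccc(-c2ccc[c:1]([N:8]=[N+:4]=[N-:2])[n:6]2)c1>>Fc1cccc(-c2ccc[c:1]3[n:8][n:4][n:2][n:6]23)c1` one bond has to be made, N6-N2, and no bond is drawn as broken. C1-N8 gains double-bond character, and N4-N2 is the other bond to watch.

B: What does the starting material look like around those atoms?

A: A six-membered pyridine ring with substituents on both carbons bonded to its nitrogen, N6. C1 bears the azide chain N8, N4, N2, and the carbon on the other side of N6 bears the fluorophenyl group.

B: Where are the formal charges?

A: As drawn, N4 carries the plus and N2 the minus, while N8, joined to C1 and N4, is neutral. N6 carries no substituent and has two ring neighbours.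

B: Which atom does the terminal nitrogen reach?

A: N2 bonds to N6. Count C1, N8, N4, N2 and N6 and a five-membered ring closes, sharing C1 and N6 with the six-membered ring.

B: Does anything leave, or does a hydrogen move?

A: Nothing leaves and no hydrogen moves: `Fc1cccc(-c2ccc[c:1]3[n:8][n:4][n:2][n:6]23)c1` holds the same atoms as `[N-:2]=[N+:4]=[N:8][c:1]1cccc(-c2cccc(F)c2)[n:6]1`, so this is an isomerisation. The drawn product has no formal charges, and N6 now has three ring bonds.

B: And the fluorophenyl group?

A: It stays on its carbon, with the fluorine meta to the link between the two rings. The drawn change lies in the azide chain and at C1 and N6.

B: How high is the pass for this closure?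

A: No structure was relaxed in a solvent: each number there rests on single points at the gas-phase geometries and is set against the gas phase; energies are electronic, at B3LYP-D3(BJ)/def2-SVP, the barrier counted from the minimum at the reactant end of the path; 0.5 kcal/mol or less counts as about the same. The calculation finds a barrier of 20.9 kcal/mol in the gas phase for the closure.

B: In the conductor-like model acetonitrile lowers the barrier by 1.3 kcal/mol and toluene lowers it by 0.6 kcal/mol.

A: In SMD acetonitrile lowers the barrier by 2.0 kcal/mol and toluene lowers it by 1.2 kcal/mol.

B: Between the conductor-like model and SMD the barrier differs most for acetonitrile: by 0.7 kcal/mol, SMD's being the lower.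

A: Charges are IAO charges.

B: C1 is the ring carbon bearing the azide, N6 the ring nitrogen bonded to it, N8 the azide nitrogen on C1, N4 the middle azide nitrogen and N2 the terminal one; N6-N2 forms, while C1-N8 and N4-N2 change their order.

A: Signs aside, the labelled atoms bear 0.36 e less charge at the transition state than at the reactant end of the path. Take 100 steps computed alike whose labelled atoms bear over 0.10 e less charge, signs aside, at the transition state: acetonitrile in the conductor-like model lowers the barrier in 31 of them, leaves it about the same in 35 and raises it in 34; this step is among the 31 with the lower barrier; in SMD acetonitrile lowers this step's barrier.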